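`COC[C@@:7]1([N+:6](=[O:4])[O-:9])CCCCC[CH2:2]1`

Three bonds are your business here, H2-O9, H2-C2 and C7-N6, and you can find each of them in the reaction as drawn: `COC[C@@:7]1([N+:6](=[O:4])[O-:9])CCCCC[CH2:2]1>>COC[C:7]1=[CH:2]CCCCC1.[N:6](=[O:4])[OH:9]`. As drawn, from left to right, this step is a five-centre loss of nitrous acid from a nitroalkane. What do you have on the left? One molecule: a seven-membered carbon ring that carries a nitro group and a methoxymethyl group on one and the same ring carbon. And on the right? Two molecules: a seven-membered ring alkene with the methoxymethyl group on it, and nitrous acid. Now take the labels. C7 is the ring carbon that bears both groups, and N6 is the nitrogen of the nitro group; C7-N6 breaks, and the nitro group leaves the ring. C2 is the ring methylene next to C7, and H2 is one of its two hydrogens; H2-C2 breaks, and C2 is left with one hydrogen. Where does H2 end up? On O9, one of the two nitro oxygens, and H2-O9 is the new bond. C2-C7 rises to a double bond, the one double bond in the ring on the right. On the left, N6 carries a formal plus charge and O9 a formal minus charge; on the right, neither atom carries a formal charge.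

In this class one molecule becomes two; everything here is at B3LYP-D3(BJ)/def2-SVP in the gas phase, the geometries and harmonic frequencies too; the two reaction energies told here are taken between the separate, relaxed molecules of the two sides, as the product side's energy less the reactant side's; 298.15 K, every species an ideal gas at 1 atm. The electronic reaction energy of this step, 25.0 kcal/mol, becomes 8.6 kcal/mol in free energy: the correction amounts to -16.4 kcal/mol. The entropy term alone comes to -13.2 kcal/mol: two molecules move and turn freely where one did, and what was vibration is now free motion; zero-point energy and thermal enthalpy make up the other -3.2 kcal/mol of the correction. Whatever the class, over 8,144 computed steps in which one molecule becomes two, the largest with 24 non-hydrogen atoms, the corrections centre on a median of -15.1 kcal/mol, with four in five between -17.1 kcal/mol and -13.3 kcal/mol; for a similar step of a class not counted here: take 15.1 kcal/mol off its electronic reaction energy; margin 2.0 kcal/mol. The margin is too narrow for some kinds of splitting, though, which take off about 18 kcal/mol. -16.3 kcal/mol is the median correction of 66 counted steps of this one class; four in five of them lie from -17.2 kcal/mol to -15.7 kcal/mol; this step lies inside that range. The reaction energy in free energy of a further step of this class is estimated by its electronic reaction energy less 16.3 kcal/mol, the margin being 0.9 kcal/mol, that range's farthest reach from its median; it is the correction's spread that the margin measures: how accurate the reaction energy is at this level is another matter. On this step, by the count of molecules alone, 25.0 kcal/mol less 15.1 kcal/mol gives 9.9 kcal/mol, 1.3 kcal/mol from the computed 8.6 kcal/mol: inside the count's margin of 2.0 kcal/mol. With the class's median instead, 25.0 kcal/mol less 16.3 kcal/mol makes 8.7 kcal/mol, 0.1 kcal/mol away from the computed 8.6 kcal/mol, inside the class's margin of 0.9 kcal/mol; of the two the class's rule lands nearer.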